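The forecaster could see the structures of the step and which bonds change, and none of the computed numbers: `C1N(C(=O)[C@H](C)[N:2](CCC[CH2:1][Br:8])[C@](C(O)=O)(C)CCc2ccccc2)[C@H](C(O)=O)CC1>>[C@@](C(O)=O)(C)(CCc1ccccc1)[N+:2]1([C@@H](C)C(=O)N2CCC[C@H]2C(=O)O)CCC[CH2:1]1.[Br-:8]`. N2-C1 forms and C1-Br8 breaks. As drawn, the step is a displacement of bromide by an amine of the same chain, which closes a ring. The reactant is neutral, and the products are a cation and a bromide anion. The ring in the cation has five members, with a formal positive charge on its nitrogen. That nitrogen also carries a carbon that bears a methyl group, a phenethyl chain and a carboxylic acid group.

The forecaster reasoned that turning a neutral molecule into two ions would cost a great deal in the gas phase. It expected the chain to favour a five-membered closure, although the chain should bend the alignment of nitrogen, carbon and bromine somewhat away from linear. The groups on N2 were expected to raise the barrier as N2 became four-coordinate. The forecaster thought that the acid groups would make N2 a weaker nucleophile. Acid hydrogens might reach the departing bromide in a weak contact, and that contact could lower the barrier. The forecaster concluded that these effects would balance at one figure for the barrier. For the geometry, the forecaster reasoned that bromide would have to be largely expelled before the ion pair gained enough attraction. It expected C1-Br8 to be stretched strongly for that reason. N2-C1 should be fairly advanced, and the groups on N2 should keep it a little long.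

Now the calculation. The geometries and energies were produced by a neural network potential named OrbMol v2. Counting starts at the starting minimum, with gas-phase electronic energy. For this closure the calculation returns a barrier that comes to 30.7 kcal/mol. The blind guess of 24.0 kcal/mol for the barrier turned out 6.7 kcal/mol too low. On the product side comes a reaction energy that comes to 6.1 kcal/mol from one end of the path to the other, where the products lie together as an ion pair. Outside the saddle point, the optimised structures have C1-Br8 of length 1.96 Å at the reactant end and N2-C1 at 1.55 Å in the path's last minimum. Wiberg bond orders are those of GFN2-xTB. At the saddle point they give N2-C1 with a bond order of 0.37 in the transition structure and C1-Br8 with a bond order of 0.48. For the new bond the optimised transition state has N2-C1 of length 2.03 Å in the transition structure. The forecast of 2.08 Å for N2-C1 turned out 0.05 Å too long. The bond to bromine comes with C1-Br8 of length 2.61 Å at the saddle, and the forecast of 2.52 Å for C1-Br8 turned out 0.09 Å too short. The path was traced from a single initial conformer. The potential stands in for ωB97M-V in def2-TZVPD. The uphill reaction energy belongs to the gas phase. A polar solvent stabilises the ammonium and bromide ions, and there such a ring closure runs downhill.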